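A: How high is the barrier to turning about the bond between the rings in these two molecules?

B: Take the drawings before the energies. Here is case A, `[cH:9]1[c:4]([c:2](cc(c1)Cl)[Cl:10])-[c:5]1[n:8](-[c:3]2[cH:7]cc(Cl)cc2)nc(C(=O)N[C@H]2CC[C@H](CC2)C)[n:6]1`, and here is case B, `c1(cc[c:17](-[c:11]2[c:14](-[c:15]3[c:13](Cl)cnc[cH:12]3)[n:16]c(cn2)N2CCC(CC2)NC(C)=O)cc1)C(F)(F)F`.

A: Where do the figures for them come from?

B: A neural network potential named OrbMol v2 produced the energies and structures.

A: What motion are we looking at?

B: Each shows a rotation about the bond linking two aromatic rings, through the flat form.

A: What can you read off the drawings at the moving part?

B: C4 and C15 each sit in a six-membered aromatic ring, and C5 and C14 each sit in an aromatic ring with nitrogen atoms. The two differ as well. C5 belongs to a five-membered ring with three nitrogens, while C14 belongs to a six-membered ring with two. The ring of C4 is all carbon, and the ring of C15 holds one nitrogen. Away from the axis, case A carries an amide with a methylcyclohexane ring, and case B carries a piperidine ring with an acetamide group.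

A: Which atoms flank each axis?

B: Around C4-C5 of case A, C2 bears a chlorine, C9 bears a hydrogen, N8 bears an aryl ring and N6 is bare. Around C14-C15 of case B, N16 is bare, C11 bears an aryl ring, C12 bears a hydrogen and C13 bears a chlorine.

A: How does case A pass through?

B: In the flat form of case A C2 lines up with N6, and C9 with N8. At the top the angle between the two ring planes of case A comes to 0°; it is about 65° at the outset and about 65° at the finish. The torsion C2-C4-C5-N8 of case A measures 180° at the top.

A: Which contacts appear there, and what happens around the axis?

B: At the top, where C2 of case A meets N6, Cl10···N6 is down to 2.89 Å. At the top, where C9 of case A meets N8, H9···C3 is down to 2.27 Å. C4-C5 of case A goes from 1.47 Å at the outset to 1.48 Å at the top and to 1.47 Å at the finish. At the top the angle C9-C4-C5 of case A comes to 121°; it is 120° at the outset and 120° at the finish. The group joined through N8-C3 of case A turns as well.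

A: And case B?

B: Going through the plane brings C11 of case B past C12 and N16 past C13. At the top the angle between the two ring planes of case B comes to 6°; it is about 70° at the outset and about 65° at the finish. Where C11 of case B passes C12, the nearest approach is C17···H12 at 2.20 Å. A turn about C11-C17 of case B comes with the motion.

A: Now, what are the energies?

B: Barriers count from the starting minimum, in gas-phase electronic energy. The computation returns a barrier of 7.0 kcal/mol for case A and a barrier of 12.8 kcal/mol for case B. Each barrier comes from one starting conformer only.

A: Where do the end points lie?

B: The end of case A lies at 0.1 kcal/mol against the start, which counts as level. The end of case B lies at 0.6 kcal/mol against the start, which counts as level.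

A: What stands behind these energies?

B: The potential approximates ωB97M-V with def2-TZVPD.

A: How many routes over the top were followed?

B: Each molecule has one located saddle point here, and others may exist.

A: Which barrier stands above the other?

B: Case B has the higher barrier, 5.8 kcal/mol above that of case A.

A: Does the axis alone account for that gap?

B: These are different molecules, so a gap in barrier need not come from the axis alone.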